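The bonds at issue in `C=C[C:8]#[N+:6][O-:5].C1C[C:1](=[O:3])C1>>C=C[C:8]1=[N:6][O:5][C:1]2(CCC2)[O:3]1` are C8-O3 and O5-C1: both form, and neither side of the drawing shows a bond lost outright. Each new bond joins an atom of one molecule to an atom of the other.

As drawn, from left to right, this step is a 1,3-dipolar cycloaddition of a nitrile oxide to a carbonyl group.

What are the two molecules? The nitrile oxide `C=C[C:8]#[N+:6][O-:5]` carries the run of atoms C8, N6, O5. C8 is triple-bonded to N6, N6 bears the formal positive charge, and O5, single-bonded to N6, bears the formal negative charge. The other molecule, `C1C[C:1](=[O:3])C1`, is cyclobutanone: a four-membered ring of carbon atoms in which C1 is the carbonyl carbon, double-bonded to O3.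

Which atom meets which? The two ends of the nitrile oxide go to the two ends of the carbonyl group: C8 takes the carbonyl oxygen O3, and O5 takes the carbonyl carbon C1.

What sits at the reacting atoms? C8 bears a vinyl group, joined to it directly, and carries no hydrogen. C1 bears two methylene groups, and both of them belong to the four-membered ring. N6, O5 and O3 bear no further group. The vinyl group and the remaining ring carbons are drawn alike on both sides of the reaction.

What becomes of the bonds already present? O3-C1 drops to a single bond. C8-N6, triple on the left, is drawn double on the right. The formal charges on N6 and O5 are gone from the drawing of the product.

What does the product look like? In `C=C[C:8]1=[N:6][O:5][C:1]2(CCC2)[O:3]1` a new ring runs from C8 through N6, O5, C1 and O3 back to C8. C1 now belongs to that ring and to the four-membered ring at once, as a spiro centre carrying two oxygen atoms and two methylene groups. C8 keeps its vinyl group and is bonded to N6 and O3.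

What do the reacting atoms form at the saddle point? A ring of five atoms: C8, N6, O5, C1 and O3.

How far a bond has come means the share that it has made of its change in Wiberg bond order between the path's two ends; energies are electronic, at B3LYP-D3(BJ)/def2-SVP, in the gas phase, counted from the complex of the two partners. 19.2 kcal/mol is the barrier, -23.1 kcal/mol the reaction energy. The saddle point in numbers: C8-O3 1.94 Å (bond order 0.33) and O5-C1 2.14 Å (bond order 0.29).

At the saddle point the two forming bonds have come 31% of their way on the mean; its class, 72 steps computed alike, has a median of 30%, with eight of ten from 27% to 31%: this step lies at the upper edge of that span, within a point of its end. Of these steps the half with a reaction energy of -27.9 kcal/mol or under has its saddle points at a median of 29%, the other half at 30%: within a point of each other: in this class the two halves do not part; this step is of the less downhill half. The 167 classes computed alike, cut in three by their median reaction energies: in the most downhill third (-107.9 kcal/mol to -35.0 kcal/mol) the classes' saddle points lie at a median of 26%, in the middle third at 39%, in the third at the uphill end (-7.8 kcal/mol to +38.4 kcal/mol) at 51%; this step's class, at -27.9 kcal/mol, is of the middle third; for related steps textbooks know this direction, the more downhill the earlier the saddle point, as the Hammond postulate. In this step's class the bonds have come within 3 points of the class's median in eight of ten or more of the steps: so much to allow for on a next step of the class. B3LYP-D3(BJ)/def2-SVP puts this step's reaction energy too high: on the same geometries ωB97M-V/def2-TZVP gives -32.0 kcal/mol. At ωB97M-V/def2-TZVP the median reaction energy for this step's class would be about -38 kcal/mol in place of -27.9 kcal/mol.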